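Begin with what the drawing settles. In `CC(C)[C:4]#[N+:7][O-:2].Br[C:5]#[CH:6]>>CC(C)[c:4]1[n:7][o:2][cH:6][c:5]1Br`, the nitrile oxide `CC(C)[C:4]#[N+:7][O-:2]` carries an isopropyl group on C4, and the alkyne `[CH:6]#[C:5]Br` carries a bromine atom on C5, while C6 bears hydrogen. The second member replaces that bromine with a trifluoromethyl group, as in `[CH:6]#[C:5]C(F)(F)F`, and every other atom stays as it is. C4-C5 forms and O2-C6 forms, closing a ring of five atoms. The varied group sits on C5, an atom that gains a bond, and it ends up beside the isopropyl group on the new ring.

What would one expect from the structures alone? The forecaster reasoned that the nitrile oxide would act as the electron-rich partner. It reasoned that a group lowering the accepting orbital of the alkyne should speed the reaction. The forecaster judged that the trifluoromethyl group would pull density strongly off the triple bond. It argued that the lone pairs of bromine would push back into the triple bond and leave that alkyne less activated. The forecaster expected this effect to outweigh any penalty beside the isopropyl group. It expected the trifluoromethyl member to have the lower barrier, and it guessed a size for the gap.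

The level is ωB97M-V/def2-TZVP//B3LYP-D3(BJ)/def2-SVP in the gas phase, the energies are given in electronic energy and a barrier is counted from the separated molecules, unless something else is named. The blind forecast that the trifluoromethyl member would have the lower barrier holds: the barrier in electronic energy above the separated molecules at ωB97M-V/def2-TZVP//B3LYP-D3(BJ)/def2-SVP in the gas phase for the bromo member, 14.1 kcal/mol, is higher than that for the trifluoromethyl member, 9.5 kcal/mol. As for the size of the gap, the blind forecast of 1.5 kcal/mol for the gap by which the trifluoromethyl member would lie below the other, both barriers taken in electronic energy above the separated molecules at ωB97M-V/def2-TZVP//B3LYP-D3(BJ)/def2-SVP in the gas phase, came out 3.1 kcal/mol too small. In the calculation, the barrier in electronic energy above the separated molecules at ωB97M-V/def2-TZVP//B3LYP-D3(BJ)/def2-SVP in the gas phase of the bromo member lies 4.6 kcal/mol above that of the trifluoromethyl member.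

Where does the change appear at the transition states? C5 carries the group, and the next bond to ask about is C4-C5. The optimised structures show lengths of 2.29 Å for C4-C5 and 2.22 Å for O2-C6 at the transition state of the trifluoromethyl member, alongside lengths of 2.27 Å for C4-C5 and 2.30 Å for O2-C6 at the transition state of the bromo member. How far each bond has come needs a definition: the bond orders are of Wiberg's kind, in the IAO basis, at B3LYP-D3(BJ)/def2-SVP. The two members are about the same in the C4-C5 distance, the share of its change in bond order that C4-C5 has made and the share of its change in bond order that O2-C6 has made, all at the transition state.

The remaining bond is O2-C6, at the carbon that bears hydrogen. O2-C6 at the transition state of the trifluoromethyl member, 2.22 Å, is shorter than that bond at the transition state of the bromo member, 2.30 Å.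

How evenly do the two bonds advance within each member? C4-C5 and O2-C6 are about equally far along at the transition state of the trifluoromethyl member, and at the transition state of the bromo member, C4-C5 and O2-C6 are about equally far along. Where on the path do the saddle points stand? The transition state is early in both members.

Where does the step end? The reaction energy in electronic energy between the separate, relaxed molecules of the two sides at ωB97M-V/def2-TZVP//B3LYP-D3(BJ)/def2-SVP in the gas phase for the trifluoromethyl member, -89.6 kcal/mol, is lower than that for the bromo member, -87.4 kcal/mol.

What does the method of the geometries give for the barriers? The barrier in electronic energy above the separated molecules at B3LYP-D3(BJ)/def2-SVP in the gas phase for the trifluoromethyl member, 4.7 kcal/mol, is lower than that for the bromo member, 9.6 kcal/mol.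

Does the O2-C6 distance go along with the barrier here?

In this pair the lower barrier in electronic energy above the separated molecules at ωB97M-V/def2-TZVP//B3LYP-D3(BJ)/def2-SVP in the gas phase goes with the shorter O2-C6 distance at the transition state.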